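In `FC(F)(F)/[CH:1]=[CH:2]/[CH:4]=[CH2:5].O=C1C=C(Cl)C(=O)[CH:6]=[CH:3]1>>O=C1C=C(Cl)C(=O)[C@H:6]2[C@H:1](C(F)(F)F)[CH:2]=[CH:4][CH2:5][C@@H:3]12`, a trifluoromethyl group sits on C1, at one end of the four-carbon chain, and C5 at the other end is a methylene end. In the six-membered ring of the other partner, C3 and C6 each stand next to a carbonyl carbon, and the chlorine sits on the ring's other carbon-carbon double bond. Two bonds form, C5-C3 and C1-C6. C4-C2 rises to a double bond, while C5-C4, C2-C1 and C3-C6 each drop to a single bond. As drawn, from left to right, this step is a Diels-Alder reaction.

From the structures one would expect the two carbonyl groups and the chlorine to make the dienophile strongly electron-poor, and that should speed the addition. The forecaster reasoned that the trifluoromethyl group on C1 would weaken the diene as a donor. Such a mismatch should place the barrier above that of the unsubstituted diene with this quinone. The forecaster reasoned that converting two pi bonds into two sigma bonds should release much energy, and that the quinone would give up some conjugation across its ring.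

For the numbers, energies are given in electronic energy at ωB97M-V/def2-TZVP//B3LYP-D3(BJ)/def2-SVP in the gas phase, unless something else is named, and a barrier is counted from the separated molecules. The path computed for this step runs through the exo saddle point. The calculation arrives at a barrier of 19.6 kcal/mol in electronic energy above the separated molecules at ωB97M-V/def2-TZVP//B3LYP-D3(BJ)/def2-SVP in the gas phase. The blind forecast of 18.5 kcal/mol for the barrier in electronic energy above the separated molecules at ωB97M-V/def2-TZVP//B3LYP-D3(BJ)/def2-SVP in the gas phase came out 1.1 kcal/mol too low, which counts as a hit.

Zero-point energy is the vibrational energy that a molecule retains even in its lowest state. With that term included, the saddle point stands at a barrier of 21.0 kcal/mol in electronic energy with zero-point energy above the separated molecules at ωB97M-V/def2-TZVP//B3LYP-D3(BJ)/def2-SVP in the gas phase. The thermal correction leads to a barrier of 20.4 kcal/mol in enthalpy above the separated molecules at ωB97M-V/def2-TZVP//B3LYP-D3(BJ)/def2-SVP in the gas phase. The free-energy count comes to a barrier of 34.7 kcal/mol in free energy (harmonic, 1 atm) above the separated molecules at ωB97M-V/def2-TZVP//B3LYP-D3(BJ)/def2-SVP in the gas phase. A separate treatment of the low modes leads to a barrier of 35.8 kcal/mol in free energy (low modes after Grimme, 1 atm) above the separated molecules at ωB97M-V/def2-TZVP//B3LYP-D3(BJ)/def2-SVP in the gas phase. A change of standard state brings the harmonic count to a barrier of 32.8 kcal/mol in free energy (harmonic, 1 M) above the separated molecules at ωB97M-V/def2-TZVP//B3LYP-D3(BJ)/def2-SVP in the gas phase. The same change brings the other count to a barrier of 33.9 kcal/mol in free energy (low modes after Grimme, 1 M) above the separated molecules at ωB97M-V/def2-TZVP//B3LYP-D3(BJ)/def2-SVP in the gas phase.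

The complex of the two partners is the other starting point. From this minimum the calculation counts a barrier of 22.1 kcal/mol in electronic energy above the complex of the two partners at ωB97M-V/def2-TZVP//B3LYP-D3(BJ)/def2-SVP in the gas phase. The free-energy count from there stands at a barrier of 25.7 kcal/mol in free energy (harmonic, 1 atm) above the complex of the two partners at ωB97M-V/def2-TZVP//B3LYP-D3(BJ)/def2-SVP in the gas phase. With the low modes treated apart, the same zero carries a barrier of 24.6 kcal/mol in free energy (low modes after Grimme, 1 atm) above the complex of the two partners at ωB97M-V/def2-TZVP//B3LYP-D3(BJ)/def2-SVP in the gas phase.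

The step ends at the product `O=C1C(Cl)=CC(=O)[C@@H]2CC=C[C@@H](C(F)(F)F)[C@H]12`. It has a reaction energy in electronic energy between the separate, relaxed molecules of the two sides at ωB97M-V/def2-TZVP//B3LYP-D3(BJ)/def2-SVP in the gas phase that comes to -45.9 kcal/mol. The blind forecast of -33.0 kcal/mol for the reaction energy in electronic energy between the separate, relaxed molecules of the two sides at ωB97M-V/def2-TZVP//B3LYP-D3(BJ)/def2-SVP in the gas phase came out 12.9 kcal/mol too high. The path has a reaction energy in electronic energy between the minima at the two ends of the path at ωB97M-V/def2-TZVP//B3LYP-D3(BJ)/def2-SVP in the gas phase that comes to -41.4 kcal/mol. The same path has a reaction energy in electronic energy between the minima at the two ends of the path at B3LYP-D3(BJ)/def2-SVP in the gas phase that comes to -37.5 kcal/mol.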